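The methoxy member: `C/[CH:3]=[N+:4](/C)[O-:9].CO[C:8](C)=[CH2:6]>>CO[C@@:8]1(C)[C@@H:3](C)[N:4](C)[O:9][CH2:6]1`. The trifluoromethyl member: `C/[CH:3]=[N+:4](/C)[O-:9].C[C:8](C(F)(F)F)=[CH2:6]>>C[C@H:3]1[N:4](C)[O:9][CH2:6][C@@:8]1(C)C(F)(F)F`. The pair shown is made of two reactions of a single class: each time, from left to right as drawn, a 1,3-dipolar cycloaddition of a nitrone to an alkene.

One group separates the two reactions: the group on C8 is a methoxy group in the methoxy member and a trifluoromethyl group in the trifluoromethyl member. The left-hand side of each member holds two separate molecules. One is the nitrone, the same in both members, with a double bond between C3 and N4, a positive formal charge on N4 and a negative one on O9. The other is an alkene whose double bond joins the substituted carbon C8 to the methylene end C6. The right-hand side of each member holds one molecule, a saturated ring of five atoms running C3, N4, O9, C6, C8. C3-C8 and O9-C6 are new bonds on that side. C3-N4 drops to a single bond, C8-C6 drops to a single bond, and the formal charges on N4 and O9 are gone. On the left-hand side, the changed group sits directly on C8, an atom of the alkene double bond. On the right-hand side it sits on C8 again, now a ring atom bearing the new bond to C3 and the single bond to C6; the group stands on an atom whose bonds change, next to C3 and C6.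

Reactants and products keep the structures optimised at B3LYP-D3(BJ)/def2-SVP, at whichever level their energy is computed; a difference of 1.0 kcal/mol or less is too close to call; above that, the lower reaction energy is the more negative or less positive one; gas phase and electronic energy are common to the four reaction energies; both reaction energies are defined alike: the difference between the separate, relaxed molecules of the two sides, with the left-hand side subtracted. The methoxy member's reaction energy at B3LYP-D3(BJ)/def2-SVP amounts to -20.5 kcal/mol, the trifluoromethyl member's to -26.1 kcal/mol; the difference comes to 5.6 kcal/mol, and the lower value belongs to the trifluoromethyl member. At ωB97M-V/def2-TZVP the methoxy member shows a reaction energy of -24.2 kcal/mol, the trifluoromethyl member one of -29.2 kcal/mol, so that the trifluoromethyl member lies 5.0 kcal/mol lower. Run the trifluoromethyl member's reaction forwards and the methoxy member's backwards, on paper: the energy of that exchange is the trifluoromethyl member's reaction energy less the methoxy member's. The methoxy member's reaction energy shifts by -3.7 kcal/mol between B3LYP-D3(BJ)/def2-SVP and ωB97M-V/def2-TZVP; the trifluoromethyl member's shifts by -3.1 kcal/mol; the difference reads -5.6 kcal/mol at B3LYP-D3(BJ)/def2-SVP and -5.0 kcal/mol at ωB97M-V/def2-TZVP and so changes by 0.6 kcal/mol. For 534 counted pairs from 643 reactions of the class, the median shift of a reaction energy is 3.7 kcal/mol in size, the median change of a difference 0.8 kcal/mol; eight in ten differences change by 1.6 kcal/mol or less; ranking is possible at B3LYP-D3(BJ)/def2-SVP for 385 pairs: at ωB97M-V/def2-TZVP the ranking comes out the same in 341, opposite in 1, too close to call in 43; this pair is one of the pairs counted for the class. On a further pair from this class, estimate the difference at ωB97M-V/def2-TZVP by the one at B3LYP-D3(BJ)/def2-SVP; eight times out of ten the two lie within 1.6 kcal/mol; in 341 of the 385 ranked pairs the lower member stays the same; for a single reaction energy the median shift is 3.7 kcal/mol: at least twice a difference's 0.8 kcal/mol; agreement between the two settings is counted; the accuracy of either level is a separate matter. Held against that rule, this pair's difference changes by 0.6 kcal/mol, within the rule's 1.6 kcal/mol; and the trifluoromethyl member keeps the lower reaction energy from B3LYP-D3(BJ)/def2-SVP to ωB97M-V/def2-TZVP.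

How often such an estimate holds was counted on some computed cases of the class; for further cases it may hold less often.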